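At the transition state of this step, how far apart do the two carbons of the new bond stand? The reaction as drawn is `C1CC2(CCC1=CCC(C)C)N(C(=O)CCCC(C)C)[CH:6]CS2.[CH:3](C(=O)OC)=[CH2:2]>>C1C2(CCC(C1)=CCC(C)C)SC[C@@H:6](N2C(=O)CCCC(C)C)[CH2:2][CH:3]C(=O)OC`. The drawing shows an attack of a carbon radical on an alkene that bears an acceptor group. The substrate holds a five-membered ring of sulfur, nitrogen and three carbons, and one of those carbons is the spiro atom shared with a six-membered ring. C6 carries the unpaired electron. Its neighbours are a hydrogen, a methylene carbon bonded to sulfur, and the ring nitrogen, which bears an acyl group. In methyl acrylate, C3 carries the ester group and C2 is the terminal methylene carbon. One bond forms, C6-C2, and C2-C3 becomes a single bond. In the product, the unpaired electron sits on C3, next to the ester group, and the exocyclic alkene of the six-membered ring stands as drawn in the substrate. Two questions about the geometry are open: how long is the forming bond at the saddle point, and how long is the alkene bond there? The transition state has C6-C2 of length 2.24 Å at the saddle and C2-C3 at 1.36 Å in the transition state. For comparison, the optimised minima carry C2-C3 at 1.33 Å at the path's reactant end, C2-C3 at 1.48 Å at the path's product end and C6-C2 at 1.55 Å at the end of the path. How high is the barrier, and where does the step finish? For the energies, barriers count from the partners' complex, in gas-phase electronic energy. The source of both geometries and energies is a neural network potential, OrbMol v2. The climb to the transition state comes out as a 3.5 kcal/mol barrier. The step finishes with a -20.5 kcal/mol reaction energy, between the two end minima. The start is one located arrangement of the partners, in one conformer, which need not be the lowest. The potential imitates ωB97M-V with def2-TZVPD.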